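The drawing comes before anything else: `C1(N(/C([C:1](=O)[O-:4])=C\C)C(=O)c2c1cccc2)=O.c1([CH2:6][Br:8])ccc(F)cc1>>c1ccc2C(N(C(=O)c2c1)/C(=C\C)[C:1](=O)[O:4][CH2:6]c1ccc(F)cc1)=O.[Br-:8]`. On the left, O4 carries the negative charge of the substrate, and its neighbour C1 also holds a carbonyl oxygen. C1 is bonded to an alkene carbon. That alkene carbon bears a nitrogen, held in a five-membered ring between two carbonyl groups, and its partner in the double bond bears a methyl group. In the fluorobenzyl bromide, C6 is a methylene carbon with Br8 on one side and a benzene ring on the other, and fluorine stands at the ring position opposite C6.

The change drawn is a halide displacement at carbon by a carboxylate.

One bond forms, O4-C6, and one breaks, C6-Br8. Those two bonds share C6, so C6 is the atom to watch. On the right, O4 is bonded to C6 in an ester group, and Br8 stands alone as bromide. How long are O4-C6 and C6-Br8 at the saddle? Do O4, C6 and Br8 lie on a line there? Which partner hands over charge, and what is the barrier?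

Take the lengths. The calculation returns a C6-Br8 distance of 1.99 Å in the path's first minimum, and beside it stands 2.05 Å for O4-C6 and 2.45 Å for C6-Br8 at the saddle point. The other side of this step has O4-C6 measuring 1.46 Å at the end of the path. Now the line through the three atoms. The optimised structure shows an angle O4-C6-Br8 of 172° in the transition state.

As for the bonding, GFN2-xTB gave the Wiberg bond orders and the charges. How much of each bond is present at the transition state? The structure carries O4-C6 with a bond order of 0.29 in the transition state and C6-Br8 with a bond order of 0.50. C1 sits next to O4 on the substrate side, and the bond between them is worth asking about too: the computation shows C1-O4 with a bond order of 1.37. Which partner hands over the electrons? The substrate has given up charge at the saddle point, and the fluorobenzyl bromide has taken up charge at the saddle point.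

That leaves the height of the step. The energies and coordinates stem from OrbMol v2, a neural network potential. For the energies, gas-phase free energy (298 K, 1 atm, low modes after Grimme) is meant, measured from the complex of the two partners, except where stated. The climb comes out as a barrier of 12.4 kcal/mol. The path was followed from one starting conformer. The potential imitates ωB97M-V in def2-TZVPD.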